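`COC/[CH:2]=[CH:5]/[CH2:3][O:9][C:4]#[N:6]>>COC[C@H:2]([CH:5]=[CH2:3])[N:6]=[C:4]=[O:9]`

`C/[CH:2]=[CH:5]/[CH2:3][O:9][C:4]#[N:6]>>C[C@@H:2]([CH:5]=[CH2:3])[N:6]=[C:4]=[O:9]`

Each of the two reactions drawn here, read from left to right, is a [3,3]-sigmatropic rearrangement of an allylic cyanate or thiocyanate to an isocyanate or isothiocyanate.

The single change between the two drawings is the group on C2: a methoxymethyl group in the methoxymethyl member, a methyl group in the methyl member. C2 is an alkene carbon that gains a bond in the reaction, and the changed group stands directly on that reacting atom. The methoxymethyl group joins C2 through its methylene carbon, and its ether oxygen is not one of the reacting atoms. Both starting materials are allylic cyanates: the methylene carbon C3 holds O9, O9 holds C4, and C4 ends in the cyano nitrogen N6. The rest of the drawing is the same for both members. N6-C2 forms and O9-C3 breaks, and the reacting atoms form a ring of six atoms at the transition state. C5-C2 drops to a single bond, C3-C5 rises to a double bond, C4-O9 rises to a double bond and N6-C4 drops to a double bond. Each product has N6 on C2 as an isocyanate, with C5 and C3 as a terminal vinyl group on the same carbon.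

Either member's barrier starts from the reactant at its lowest located minimum; no lower barrier is named where the two lie within 1.0 kcal/mol; the geometries come from the gas phase for both media; all barriers here are electronic energies from one level, B3LYP-D3(BJ)/def2-SVP.

The barriers in the gas phase are 14.8 kcal/mol for the methoxymethyl member and 13.3 kcal/mol for the methyl member; the gap is 1.5 kcal/mol, and the lower barrier is the methyl member's.

For the methoxymethyl member the barrier in a conductor-like polarizable continuum model of toluene is 14.6 kcal/mol, for the methyl member it is 12.7 kcal/mol; the methyl member's is the lower by 1.9 kcal/mol.

Going from the gas phase to the conductor-like model of toluene, the barrier of the methoxymethyl member moves by -0.2 kcal/mol, that of the methyl member by -0.6 kcal/mol; the methyl member's barrier less the methoxymethyl member's makes a gap of -1.5 kcal/mol before the change and of -1.9 kcal/mol after, a move of 0.4 kcal/mol.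

Across 206 counted pairs of 148 reactions in this class, the sizes of the moves have these medians: 0.6 kcal/mol for a barrier, 0.4 kcal/mol for a gap; for eight of ten gaps the move is 1.1 kcal/mol or less; 141 of the pairs have a gap that is called in the gas phase: in the conductor-like model of toluene the order is kept in 137 of these, turned round in none and too close to call in 4; the count holds this pair too.

Where a further pair of the class comes in, the estimate of the gap in the conductor-like model of toluene is the gap in the gas phase, to within 1.1 kcal/mol in eight cases of ten; a single barrier moves further, though by less than twice as much: 0.6 kcal/mol in the median against 0.4 kcal/mol; how true the continuum model is lies outside these numbers.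

Here the gap moves by 0.4 kcal/mol and so lies within the 1.1 kcal/mol that eight of ten keep; and the order stands: the lower barrier is the methyl member's in the gas phase and in the conductor-like model of toluene.

How often such an estimate holds was counted on some computed cases of the class; for further cases it may hold less often.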